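Question: which bonds are new and which are gone between the two sides of this step, `CC(=O)Oc1cc[n:2]cc1.C[C:6](=[O:3])[O:8][OH:9]>>CC(=O)Oc1cc[n+:2]([O-:9])cc1.C[C:6]([OH:3])=[O:8]`?

The reacting atoms lie in two groups: N2 is the ring nitrogen of the pyridine, which carries an acetoxy group on the ring carbon opposite N2, and O9 is the terminal oxygen of the peroxy group of peracetic acid, bearing H9 and bonded to O8.

As drawn, from left to right, this step is an oxidation of a pyridine at nitrogen to its N-oxide by a peracid.

On the left stand two molecules. The pyridine ring has six members, one of them nitrogen. N2 carries no formal charge and has no bond to oxygen. In peracetic acid, C6 is doubly bonded to O3 and singly bonded to O8. On the right stand two other molecules: the oxidised pyridine and acetic acid.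

Two bonds are new on the product side. N2-O9 forms, joining the peroxy oxygen to the ring nitrogen. H9-O3 forms, placing the hydrogen on the former carbonyl oxygen of the peracid. Two bonds are gone: O9-H9 breaks and O9-O8 breaks. In the product, O9 is bonded to N2 alone and carries a formal negative charge, and N2 carries a formal positive charge. At C6, C6-O3 drops to a single bond and O8-C6 rises to a double bond. O3 is the hydroxyl oxygen of acetic acid, and O8 is its carbonyl oxygen.

Both reaction energies are differences between the separate, relaxed molecules of the two sides, product side less reactant side; in this class two molecules become two others; the level is B3LYP-D3(BJ)/def2-SVP in the gas phase, for geometries and harmonic frequencies too; 298.15 K, every species an ideal gas at 1 atm.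

For this step the calculation gives a reaction energy of -24.2 kcal/mol in electronic energy and of -23.4 kcal/mol in free energy: its correction is +0.8 kcal/mol.

By itself the entropy term is +0.4 kcal/mol: no molecule is gained or lost, so little free motion is traded for vibration or back; zero-point energy and thermal enthalpy make up the other +0.4 kcal/mol of the correction.

For the 2,071 computed steps of whatever class in which two molecules become two others, the largest with 23 non-hydrogen atoms, the correction has a median of +1.9 kcal/mol, and four in five lie between +0.1 kcal/mol and +3.7 kcal/mol; so a step of no known class is estimated by its electronic reaction energy plus 1.9 kcal/mol, with 1.8 kcal/mol as the margin. A step run backwards has the opposite correction, though, so that estimate holds only for steps like those counted.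

For the 58 steps counted in this class alone the correction has a median of +1.0 kcal/mol and spans +0.8 kcal/mol to +1.7 kcal/mol in four cases of five; this step lies at the lower end of that range.

For a further step of the class: add 1.0 kcal/mol to its electronic reaction energy to obtain the one in free energy; margin 0.7 kcal/mol (how far that range reaches from its median); the margins told here describe the correction's spread, not the reaction energy's accuracy.

For this step the count of molecules alone leads to -22.3 kcal/mol, the calculation to -23.4 kcal/mol: a gap of 1.1 kcal/mol, inside the count's margin of 1.8 kcal/mol.

With the class's median instead, -24.2 kcal/mol plus 1.0 kcal/mol makes -23.2 kcal/mol, 0.2 kcal/mol away from the computed -23.4 kcal/mol, inside the class's margin of 0.7 kcal/mol; of the two the class's rule lands nearer.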